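`C/[N+:6]([CH2-:5])=[CH:8]\C#N.CC(=O)O[CH:9]=[CH2:4]`

What does one group on the alkene carbon C9 do to the barrier of this ring closure, with acetoxy in one reaction and tert-butyl in the other?

Start with the acetoxy member, `C/[N+:6]([CH2-:5])=[CH:8]\C#N.CC(=O)O[CH:9]=[CH2:4]>>CC(=O)O[C@@H:9]1[CH2:5][N:6](C)[C@H:8](C#N)[CH2:4]1`, and then the tert-butyl member, `C/[N+:6]([CH2-:5])=[CH:8]\C#N.CC(C)(C)[CH:9]=[CH2:4]>>CC(C)(C)[C@@H:9]1[CH2:5][N:6](C)[C@H:8](C#N)[CH2:4]1`. You meet the same reactant `[CH2-:5]/[N+:6](C)=[CH:8]/C#N` in both reactions. In its drawing, N6 bears a formal positive charge, C5 bears a formal negative charge, and C8 holds the cyano group. Its partner is `C=COC(C)=O` in one reaction and `C=CC(C)(C)C` in the other.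

Now read the labels. Two bonds form, C8-C4 and C5-C9, and C4-C9 and N6-C8 drop to single bonds. C4 is the methylene end of the alkene. C9 carries the group that varies, joined through oxygen in the acetoxy member and through a quaternary carbon in the tert-butyl member. The change therefore sits directly on an atom that gains a bond.

What is open? Does the barrier change, and by how much? Does the change at C9 show up in C5-C9 alone, or in C8-C4 as well? What happens to the charge on the alkene carbons?

What follows is electronic energy at ωB97M-V/def2-TZVP on geometries from B3LYP-D3(BJ)/def2-SVP in the gas phase wherever nothing else is named, with each barrier counted from the separated molecules. Each member's transition state is the endo one; the exo paths are not compared here. In the calculation, going from the tert-butyl member to the acetoxy member lowers the barrier in electronic energy above the separated molecules at ωB97M-V/def2-TZVP//B3LYP-D3(BJ)/def2-SVP in the gas phase by 3.9 kcal/mol, from 5.6 kcal/mol to 1.7 kcal/mol.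

Now go to the transition states. By bond order is meant the Wiberg bond order in the IAO basis, by charge the IAO charge, at B3LYP-D3(BJ)/def2-SVP. Where on the path do they stand? The transition state is early in both members.

Begin at the changed atom: has C5-C9 moved ahead of C8-C4? At the transition state of the acetoxy member, C5-C9 and C8-C4 are about equally far along. Turn to the other reaction, and C5-C9 and C8-C4 are about equally far along at the transition state of the tert-butyl member. Now set the two members side by side: the two members are about the same in the mean share of their change in bond order that the two forming bonds have made, the charge on C8, the charge on C5 and the synchronicity, all at the transition state.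

What about the alkene carbons? Take the atom that carries the group: the charge on C9 at the transition state of the acetoxy member, 0.01 e, is more positive than that at the transition state of the tert-butyl member, -0.16 e. At the methylene end, the charge on C4 at the transition state of the acetoxy member, -0.33 e, is more negative than that at the transition state of the tert-butyl member, -0.30 e.

Where does the step end? The calculation finds that the reaction energy in electronic energy between the separate, relaxed molecules of the two sides at ωB97M-V/def2-TZVP//B3LYP-D3(BJ)/def2-SVP in the gas phase for the tert-butyl member, -65.5 kcal/mol, and that for the acetoxy member, -65.9 kcal/mol, are about the same.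

Last, here is a second pair of barriers for you to set beside the first: the barrier in electronic energy above the separated molecules at B3LYP-D3(BJ)/def2-SVP in the gas phase for the tert-butyl member, 2.3 kcal/mol, is higher than that for the acetoxy member, -1.6 kcal/mol.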